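In the step `F[C:6]1=[CH:5][C@H:2]2O[C@@H:9]1[CH:8]=[CH:4]2>>F[C:6]#[CH:5].o1[cH:2][cH:4][cH:8][cH:9]1`, a fluorine atom sits on C6, a hydrogen atom on C5, and the bridging oxygen atom on C2 and C9. The step drawn here, read from left to right, is a retro-Diels-Alder loss of an alkyne from a 7-oxanorbornadiene to a furan. The reactant `F[C:6]1=[CH:5][C@@H:2]2[CH:4]=[CH:8][C@H:9]1O2` is a bicycle whose bridgeheads C2 and C9 each carry one hydrogen atom. Besides the oxygen atom, two bridges link them: C5 and C6, joined by a double bond, and C4 and C8, joined by a double bond. C6 is bonded to C9, and C5 to C2. The bonds C2-C5 and C9-C6 break. The product side joins no pair of atoms that was unbonded in the reactant. One product is fluoroethyne `[CH:5]#[C:6]F`, in which C6-C5 rises to a triple bond. The other is furan `[cH:8]1[cH:4][cH:2]o[cH:9]1`, whose ring holds the oxygen atom, C2, C4, C8 and C9. There C2-C4 and C8-C9 rise to double bonds, and C4-C8 drops to a single bond. One set of geometries, optimised at B3LYP-D3(BJ)/def2-SVP, serves both levels; by reaction energy is meant the difference between the separate, relaxed molecules of the two sides; electronic energies in the gas phase are used throughout. This step's reaction energy is 23.4 kcal/mol at B3LYP-D3(BJ)/def2-SVP and 20.1 kcal/mol at B3LYP-D3(BJ)/def2-TZVP, a shift of -3.3 kcal/mol. In this class, with 242 steps counted, the shift has a median of -4.5 kcal/mol, eight of ten from -6.1 kcal/mol to -3.8 kcal/mol; this step, one of those counted, lies over that span. With a further step of this class in hand, its reaction energy at B3LYP-D3(BJ)/def2-SVP less 4.5 kcal/mol stands for the one at B3LYP-D3(BJ)/def2-TZVP, give or take 1.6 kcal/mol, as far as that span reaches from the median; what the margin covers is the shift's spread among the counted steps, not the error of either level. On this step: 23.4 kcal/mol less 4.5 kcal/mol gives 18.9 kcal/mol; the value computed at B3LYP-D3(BJ)/def2-TZVP is 20.1 kcal/mol; 1.2 kcal/mol apart, inside the margin; a step beyond the span's end nearer the median can still lie inside the margin, which is the span's longer side.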